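Question: how does the cyano group of `CC1(C#N)CCC1` turn over to give `[C-]#[N+]C1(C)CCC1`, where on the path does the transition state lie, and how high is the barrier?

Start from the structures as drawn, with labels `C[C:2]1([C:4]#[N:7])CCC1>>C[C:2]1([N+:7]#[C-:4])CCC1`. C2 is a ring atom of a four-membered carbon ring. It carries a methyl group, two ring methylene neighbours and the cyano group, so it has four carbon substituents and no hydrogen. The cyano group is attached through C4, and N7 is its free end. In the product the same group is attached through N7, which now bears a formal positive charge, and C4 is the free end with a formal negative charge. The triple bond is drawn on both sides. Two bonds change: C2-C4 breaks and C2-N7 forms. C2, C4 and N7 make up a ring of three atoms at the transition state.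

What would one expect from this alone? The forecaster pictured the cyano group lying side-on to a C2 with cation-like character. It reasoned that the methyl group and the two ring bonds should stabilise such a carbon, and it thought that the four-membered ring would take back part of that gain. The forecaster judged the product to be the less stable isomer, so it expected a late transition state. The forecaster argued that the group would have to be released from carbon before it could reattach through nitrogen, so the breaking bond should change earlier than the forming one. It expected a single saddle point with no intermediate. For the barrier the forecaster reasoned that the reverse climb and the energy difference of the isomers should be combined, with a discount expected for the substituted centre.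

Now follow the path from the reactant end. Two conventions are needed: what follows is electronic energy at B3LYP-D3(BJ)/def2-SVP in the gas phase wherever nothing else is named, with each barrier counted from the minimum at the reactant end of the path, and the bond orders are of Wiberg's kind, in the IAO basis.

Look at the triangle of reacting atoms on the reactant side of the stretch: 24% into the stretch of the path in which the bonds change, the electronic energy at B3LYP-D3(BJ)/def2-SVP in the gas phase stands at 56.5 kcal/mol above the minimum at the reactant end of the path; C2-N7 is 2.09 Å long (bond order 0.20), C2-C4 is 1.70 Å long (0.74).

Where does the top lie? In the calculation, the transition state comes at 42% of the stretch of the path in which the bonds change. On its position: the blind forecast that the transition state would be late does not hold: judged by how far the bond changes have come, the transition state is central.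

The climb to that point comes out of the calculation as a 62.0 kcal/mol barrier in electronic energy above the minimum at the reactant end of the path at B3LYP-D3(BJ)/def2-SVP in the gas phase. A second treatment on the same geometries gives a 56.8 kcal/mol barrier in electronic energy above the minimum at the reactant end of the path at ωB97M-V/def2-TZVP//B3LYP-D3(BJ)/def2-SVP in the gas phase. On the height: the blind forecast of 55.0 kcal/mol for the barrier in electronic energy above the minimum at the reactant end of the path at B3LYP-D3(BJ)/def2-SVP in the gas phase came out 7.0 kcal/mol too low.

Beyond the top, the thing to look at is the same pair of distances from C2 to the two ends of the cyano group: 75% into the stretch of the path in which the bonds change, the electronic energy at B3LYP-D3(BJ)/def2-SVP in the gas phase stands at 49.5 kcal/mol above the minimum at the reactant end of the path; C2-N7 is 1.61 Å long (bond order 0.75), C2-C4 is 2.12 Å long (0.17).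

Do the two bonds change one after the other? The calculation locates each change: C2-C4 is half changed at 39% of the stretch of the path in which the bonds change, and C2-N7 is half changed at 52% of that stretch. On the sequence: the blind forecast that C2-C4 would change before C2-N7 along the path has the numbers leaning in its favour: they put C2-C4 ahead, though not by enough on every measure for a firm call.

Is there any resting place between the two ends? On the shape of the path: the forecast that the path would run in one stage holds: the path runs in one stage.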